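`C[Si](C)(C)CCC[S@H+:2][SiH2-:7]`

Notes on one saddle point, for later. On the sulfur S2 sit three things: a hydrogen, H2; a silicon, Si7, carrying two further hydrogens; and a three-carbon chain that ends in a trimethylsilyl group. As drawn, S2 bears a formal plus charge and Si7 a formal minus charge. The step as drawn: `C[Si](C)(C)CCC[S@H+:2][SiH2-:7]>>C[Si](C)(C)CCC[S:2][SiH3:7]`. Reading from left to right, Si7-H2 forms and S2-H2 breaks. S2 and Si7 are bonded on both sides, the chain is untouched, and both formal charges are gone in the product. As drawn, from left to right, this step is a shift of a hydrogen from sulfur to silicon in the Lewis adduct of a silylene with a single thiol molecule, the second half of the insertion into the S-H bond, computed in the gas phase.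

How high does the saddle point stand on the way there? Counted from where? What happens to that number at other levels on the same geometries, and in a continuum around the molecule?

Convention for these notes: unless something else is named, barriers are counted from the reactant at its lowest located minimum and given in electronic energy, in the gas phase, at ωB97M-V/def2-TZVP//B3LYP-D3(BJ)/def2-SVP. For the shift of H2, the calculation gives a 19.6 kcal/mol barrier above the reactant at its lowest located minimum, in electronic energy at ωB97M-V/def2-TZVP//B3LYP-D3(BJ)/def2-SVP in the gas phase.

The path also has a minimum of its own at the reactant end, a separate starting point. The same saddle point carries an 18.4 kcal/mol barrier above the minimum at the reactant end of the path, in electronic energy at ωB97M-V/def2-TZVP//B3LYP-D3(BJ)/def2-SVP in the gas phase.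

Now the level, with the geometries held. The barrier in electronic energy above the reactant at its lowest located minimum in the gas phase, always with the saddle point and the minima on both sides as optimised at B3LYP-D3(BJ)/def2-SVP, comes to 16.2 kcal/mol at B3LYP-D3(BJ)/def2-SVP, 18.4 kcal/mol at M06-2X/def2-TZVP, 17.6 kcal/mol at ωB97X-D/def2-SVP, 18.7 kcal/mol at ωB97X-D/def2-TZVP and 19.6 kcal/mol at ωB97M-V/def2-TZVP. Three of these get a shift of their own against the level of the geometry. For the first of them, with B3LYP-D3(BJ)/def2-SVP as the reference, ωB97X-D/def2-SVP//B3LYP-D3(BJ)/def2-SVP gives a barrier, counted from the reactant at its lowest located minimum, that is 1.4 kcal/mol higher, in electronic energy in the gas phase. For the second, with B3LYP-D3(BJ)/def2-SVP as the reference, M06-2X/def2-TZVP//B3LYP-D3(BJ)/def2-SVP gives a barrier, counted from the reactant at its lowest located minimum, that is 2.2 kcal/mol higher, in electronic energy in the gas phase. And for the third, with B3LYP-D3(BJ)/def2-SVP as the reference, ωB97X-D/def2-TZVP//B3LYP-D3(BJ)/def2-SVP gives a barrier, counted from the reactant at its lowest located minimum, that is 2.5 kcal/mol higher, in electronic energy in the gas phase.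

Last comes the medium, with two continuum models for each of two solvents. Starting with one solvent, the barrier, counted from the reactant at its lowest located minimum, rises by 2.4 kcal/mol on the way from the gas phase into a conductor-like polarizable continuum model of toluene, at B3LYP-D3(BJ)/def2-SVP, in electronic energy. With its second model, the barrier, counted from the reactant at its lowest located minimum, rises by 1.7 kcal/mol on the way from the gas phase into the SMD (solvation model based on density) continuum model of toluene, at B3LYP-D3(BJ)/def2-SVP, in electronic energy. Moving to the other solvent, the barrier, counted from the reactant at its lowest located minimum, rises by 4.6 kcal/mol on the way from the gas phase into a conductor-like polarizable continuum model of acetonitrile, at B3LYP-D3(BJ)/def2-SVP, in electronic energy. Its second model completes the set: the barrier, counted from the reactant at its lowest located minimum, rises by 4.1 kcal/mol on the way from the gas phase into the SMD (solvation model based on density) continuum model of acetonitrile, at B3LYP-D3(BJ)/def2-SVP, in electronic energy.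

Where does the step lead? The step shows a -43.4 kcal/mol reaction energy between the minima at the two ends of the path, in electronic energy at B3LYP-D3(BJ)/def2-SVP in the gas phase. The path carries a -45.0 kcal/mol reaction energy between the minima at the two ends of the path, in electronic energy at ωB97M-V/def2-TZVP//B3LYP-D3(BJ)/def2-SVP in the gas phase.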